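On the board we have two open-chain molecules, before anything changes: `CC(=O)[N-:9][N+:8](C)=[CH2:1].C/[CH:6]=[CH:7]/[N+](=O)[O-]>>CC(=O)[N:9]1[N:8](C)[CH2:1][C@H:6](C)[C@H:7]1[N+](=O)[O-]`. One holds a methylene end doubly bonded to a cationic, methyl-bearing nitrogen, whose other neighbour is an anionic nitrogen carrying an acetyl group. The other is an alkene with a methyl group at one carbon and a nitro group at the other. As drawn, C1-C6 forms and N9-C7 forms, and a five-membered ring closes.

To fix our names, partner A is `[CH2:1]=[N+:8](C)[N-:9]C(C)=O`, which bears C1, N8 and N9, and partner B is `C/[CH:6]=[CH:7]/[N+](=O)[O-]`, which bears C6 and C7. We keep in mind that at the reactant end of the path the two partners lie side by side in one complex.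

In e, and in the order reactant end of the path, transition state, product end, the labelled atoms bear these IAO charges, at B3LYP-D3(BJ)/def2-SVP: C1 -0.19, -0.17, -0.14; N8 0.18, 0.12, -0.15; N9 -0.40, -0.29, -0.12; C6 -0.09, -0.12, -0.10; C7 -0.09, -0.09, 0.03.

N9 is the anionic nitrogen of the drawing, set between the acetyl carbonyl and the cationic nitrogen, and the largest shift toward positive charge among the labelled atoms on the way to the transition state is N9's: 0.11 e. For the whole molecule that carries this nitrogen, the calculation finds that partner A as a whole bears a net charge of +0.15 e at the transition state: it has given up that much negative charge to the other partner. Most of the shift in charge on the labelled atoms comes after the transition state.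

The Wiberg bond orders (IAO basis, at B3LYP-D3(BJ)/def2-SVP) of the bonds that change, again at the reactant end of the path, the transition state and the product end: C1-C6 0.02, 0.43, 0.97; N9-C7 0.02, 0.22, 1.04; C1-N8 1.61, 1.34, 1.00; C6-C7 1.82, 1.44, 0.96.

C1 is the methylene end and C6 the alkene carbon with the methyl group, while C7 is the alkene carbon bearing the nitro group; among the bonds that form or break the one furthest along at the transition state is C1-C6, which forms, at 43% of its change in bond order; the one least far along is N9-C7, which forms, at 19%. The transition state has a single imaginary frequency of 318i cm-1; of the stretching of the two forming bonds in that mode C1-C6 makes up the largest share, 89%.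

For this endo approach of the nitro alkene to the methylene end, we arrive at a barrier of 8.9 kcal/mol in electronic energy above the separated molecules at ωB97M-V/def2-TZVP//B3LYP-D3(BJ)/def2-SVP in the gas phase.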